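The exam question: in the step `C[C@@H]1C[C@H:5]2[CH:9]=[N:6][C@@H:8]1[N:3]=[N:1]2>>C[C@@H]1C[CH:5]=[CH:9][N:6]=[CH:8]1.[N:1]#[N:3]`, which bonds change, where does the transition state lie and how high is the barrier?

C5 and C8 are the two bridgehead carbons of the bicycle, and each carries one hydrogen. C5 is bonded to N1, to C9 and to a methylene carbon. C8 is bonded to N3, to N6 and to the carbon that bears the methyl group, so the methyl group sits next to C8 and on no reacting atom. N1 and N3 form a double-bonded bridge between C5 and C8, and C9 and N6 form a second double-bonded bridge. As drawn, from left to right, this step is a retro-Diels-Alder loss of dinitrogen from the bicyclic adduct of an azine and an alkene.

C5-N1 and N3-C8 break, and N1 and N3 leave as dinitrogen, `N#N`. The remaining ring, `C[C@H]1[CH:8]=[N:6][CH:9]=[CH:5]C1`, is six-membered. Within it, C5-C9 rises to a double bond, C8-N6 rises to a double bond and N6-C9 drops to a single bond.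

From the structures, the forecaster expected both bonds to stretch in one motion and in a single stage. The forecaster reasoned that N3-C8 would run ahead of C5-N1 because the double bond developing between C8 and N6 would stabilise early loosening on that side. The forecaster reasoned that the barrier would come from unlocking the rigid bicycle and stretching two bonds, and it thought that the diene forming in the ring would lower that cost. The forecaster judged that strong exothermicity would pull the transition state toward the reactant side, but it reasoned that the stretching of both bonds would keep it near the middle. The forecaster concluded that the transition state would be central.

For the path from the reactant end to the product end, energies are given in electronic energy at B3LYP-D3(BJ)/def2-SVP in the gas phase, unless something else is named, and a barrier is counted from the minimum at the reactant end of the path. Bond orders are Wiberg bond orders in the IAO basis. On C5-N1 and N3-C8, at 2% of the stretch of the path in which the bonds change the electronic energy at B3LYP-D3(BJ)/def2-SVP in the gas phase is 1.4 kcal/mol above the minimum at the reactant end of the path, with C5-N1 at 1.59 Å (bond order 0.87), N3-C8 at 1.56 Å (0.88).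

Where does the transition state lie? The transition state comes at 27% of the stretch of the path in which the bonds change. For its position, the blind forecast that the transition state would be central does not hold: judged by how far the bond changes have come at the transition state, 39% on average (under 40% early, over 60% late), the transition state is early; the per cent of the stretch says where it lies on the way, which is another measure.

How high is the barrier? The calculation gives a barrier in electronic energy above the minimum at the reactant end of the path at ωB97M-V/def2-TZVP//B3LYP-D3(BJ)/def2-SVP in the gas phase that comes to 11.2 kcal/mol. Beside it stands a barrier in electronic energy above the minimum at the reactant end of the path at B3LYP-D3(BJ)/def2-SVP in the gas phase that comes to 7.7 kcal/mol. The blind forecast of 31.0 kcal/mol for the barrier in electronic energy above the minimum at the reactant end of the path at B3LYP-D3(BJ)/def2-SVP in the gas phase lies 23.3 kcal/mol over the calculated value.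

Do C5-N1 and N3-C8 change together or one after the other? C5-N1 reaches half of its change at 33% of the stretch of the path in which the bonds change, and N3-C8 reaches half of its change at 36% of that stretch. At the transition state, C5-N1 and N3-C8 are about equally far along. Concerning the sequence, the blind forecast that N3-C8 would change before C5-N1 along the path stays open: the calculation does not settle it. The forecast that the path would run in one stage holds: along the path the bonds change in one stage.

Back at C5-N1 and N3-C8, at 97% of the stretch of the path in which the bonds change the electronic energy at B3LYP-D3(BJ)/def2-SVP in the gas phase is 21.1 kcal/mol below the minimum at the reactant end of the path, with C5-N1 at 2.54 Å (bond order 0.05), N3-C8 at 2.46 Å (0.06). The point at 97% of that stretch is not the path's end: its energy stands 11.6 kcal/mol above the minimum at the product end of the path. The step has a -32.7 kcal/mol reaction energy in electronic energy between the minima at the two ends of the path at B3LYP-D3(BJ)/def2-SVP in the gas phase.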